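Hydrogen is the one kind of substituent on the carbon ends of the ylide `[CH:1]#[N+:3][CH2-:7]`: C1 bears one hydrogen and C7 bears two, while the formal charges stand on N3 (positive) and C7 (negative). The alkyne `COc1ccc(C[C:4]#[CH:9])cc1` is terminal: C9 bears a hydrogen, and C4 bears a methylene group that links it to a benzene ring carrying a methoxy group in the para position. The reaction as drawn is `[CH:1]#[N+:3][CH2-:7].COc1ccc(C[C:4]#[CH:9])cc1>>COc1ccc(C[C:4]2=[CH:9][CH2:7][N:3]=[CH:1]2)cc1`. The step drawn here, read from left to right, is a 1,3-dipolar cycloaddition of a nitrile ylide to an alkyne.

The ylide brings the three-atom chain C1, N3, C7, with nitrogen in the middle, and the alkyne brings the two atoms C4 and C9. Two bonds form between the two molecules. C1-C4 forms between the one-hydrogen end of the ylide and the substituted alkyne carbon. C7-C9 forms between the methylene end of the ylide and the terminal alkyne carbon. The drawn orientation therefore places the substituent on the alkyne carbon bonded to C1. C4-C9, a triple bond in the alkyne, is drawn as a double bond in the product. No bond breaks, and every hydrogen stays on the atom that carried it. The methoxy group, the benzene ring and the linking methylene group are drawn unchanged.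

What is new in `COc1ccc(C[C:4]2=[CH:9][CH2:7][N:3]=[CH:1]2)cc1` is a neutral five-membered ring of C1, N3, C7, C9 and C4, with no formal charges left. In it, C1 is doubly bonded to N3, C7 is a ring methylene group between N3 and C9, and C4 carries the para-methoxybenzyl group.

Counted from the separated molecules: electronic energies, gas phase, geometries from B3LYP-D3(BJ)/def2-SVP throughout. This step's barrier is 9.0 kcal/mol at M06-2X/def2-TZVP and 8.4 kcal/mol at ωB97M-V/def2-TZVP: it moves by -0.6 kcal/mol. That move has a median of -0.3 kcal/mol in its class (50 steps computed alike) and runs from -0.8 kcal/mol to +0.2 kcal/mol in eight of ten: this step lies inside that span. The class's median move, -0.3 kcal/mol, is small: what counts on a next step of this class computed alike is the allowance: the barrier at M06-2X/def2-TZVP with the median added came within 0.5 kcal/mol of the barrier at ωB97M-V/def2-TZVP in eight of ten or more of these steps. This step's own sum, 8.7 kcal/mol, misses its barrier at ωB97M-V/def2-TZVP by 0.3 kcal/mol: within the allowance; with nothing added the two barriers lie 0.6 kcal/mol apart; this step is itself among the 50 steps counted.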